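`F[C:7]F.C[C:8](C)=[CH:5]c1ccoc1>>C[C:8]1(C)[C:7](F)(F)[C@H:5]1c1ccoc1`

`F[C:7]F.C[C:8](C)=[CH:5]CC#N>>C[C:8]1(C)[C:7](F)(F)[C@H:5]1CC#N`

The pair shown is made of two reactions of a single class: from left to right as drawn, an addition of a singlet carbene to an alkene (cyclopropanation) each time.

Both reactions have the same carbene on the left-hand side, a single carbon, C7, that carries two fluorine atoms. In both, its partner is an alkene whose double bond joins C8, which bears two methyl groups, to C5, which bears one hydrogen atom and the group that varies. Each right-hand side is one molecule, a cyclopropane. C7-C8 and C7-C5 are new bonds there, absent from the left-hand side, and C8-C5 drops to a single bond, so C5, C7 and C8 make up the ring. No bond is gone entirely: C8 and C5 stay joined. The one group changed is the substituent on C5. In the 3-furyl member it is a 3-furyl group, with a ring carbon bonded directly to C5. That furan ring is five-membered and holds one oxygen atom. In the cyanomethyl member it is a cyanomethyl group, whose methylene carbon is bonded directly to C5 and carries the cyano group, which stands one carbon away from C5. On the left-hand side the group sits on the alkene carbon C5, and on the right-hand side on the ring carbon C5, an atom whose bonds change.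

At neither level is a structure relaxed again: reactants and products stand as optimised at B3LYP-D3(BJ)/def2-SVP; gas phase and electronic energy are common to the four reaction energies; both reaction energies are defined alike: the difference between the separate, relaxed molecules of the two sides, with the left-hand side subtracted; a difference of 1.0 kcal/mol or less is too close to call; above that, the lower reaction energy is the more negative or less positive one. At M06-2X/def2-TZVP, -52.1 kcal/mol is computed as the reaction energy of the 3-furyl member, -53.8 kcal/mol as that of the cyanomethyl member; the difference comes to 1.7 kcal/mol, and the lower value belongs to the cyanomethyl member. The reaction energies at ωB97M-V/def2-TZVP are -49.5 kcal/mol (the 3-furyl member) and -50.5 kcal/mol (the cyanomethyl member), 1.0 kcal/mol from each other: no lower member is named. Run the cyanomethyl member's reaction forwards and the 3-furyl member's backwards, on paper: the energy of that exchange is the cyanomethyl member's reaction energy less the 3-furyl member's. The step from M06-2X/def2-TZVP to ωB97M-V/def2-TZVP changes the reaction energy of the 3-furyl member by +2.6 kcal/mol and that of the cyanomethyl member by +3.3 kcal/mol: the difference goes from -1.7 kcal/mol to -1.0 kcal/mol, a change of 0.7 kcal/mol. Within the class (106 counted pairs from 78 reactions), 0.2 kcal/mol is the median size of a difference's change, 2.7 kcal/mol that of a reaction energy's shift; in eight pairs out of ten the change is 0.5 kcal/mol or less; a lower member is named at M06-2X/def2-TZVP in 64 pairs; at ωB97M-V/def2-TZVP that member stays lower in 57, gives way in none, and the call is too close in 7; that count includes this pair. For a pair of the class that was not counted, estimate the difference at ωB97M-V/def2-TZVP by the one at M06-2X/def2-TZVP; eight times out of ten the two lie within 0.5 kcal/mol; the lower member stays the lower in 57 of 64 pairs that can be ranked; the 0.2 kcal/mol of a difference compares with 2.7 kcal/mol for a reaction energy on its own: at least double; the counts compare one setting with the other and give no verdict on either level. This pair's own difference changes by 0.7 kcal/mol between the two settings, outside the rule's 0.5 kcal/mol; at M06-2X/def2-TZVP the lower reaction energy belongs to the cyanomethyl member; at ωB97M-V/def2-TZVP the call is too close.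

How often such an estimate holds was counted on some computed cases of the class; for further cases it may hold less often.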